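Which bonds have to be made and broken, by atom label, in `C/C(CC#N)=[C:1]1\[CH2:4][C:6](=O)[O:7]1>>CC(CC#N)=[C:1]=[CH2:4].O=[C:6]=[O:7]`?

As drawn, from left to right, this step is a loss of carbon dioxide from a 4-alkylidene beta-lactone to an allene.

Two bonds break, C4-C6 and O7-C1, and both lie in the ring of the reactant. No bond forms between atoms that stand apart in the reactant.

What sits at these atoms in `C/C(CC#N)=[C:1]1\[CH2:4][C:6](=O)[O:7]1`? The four-membered ring runs through C1, C4, C6 and O7. C1 is bonded to O7 and C4, and outside the ring it has a double bond to a carbon that bears a methyl group and a cyanomethyl group. C4 is a methylene carbon between C1 and C6. C6 is the carbonyl carbon, bonded to C4 and O7 and carrying a double bond to an oxygen outside the ring.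

What is new on the right? In the allene `[CH2:4]=[C:1]=C(C)CC#N`, C4-C1 rises to a double bond, so C1 stands between two double bonds and C4 is a terminal methylene. In `O=[C:6]=[O:7]`, C6-O7 rises to a double bond, so C6 bears two double bonds to oxygen.

The geometries come from B3LYP-D3(BJ)/def2-SVP; the barriers, electronic energies in the gas phase, count from the reactant at its lowest located minimum. This step's barrier is 52.1 kcal/mol at M06-2X/def2-TZVP and 51.0 kcal/mol at ωB97M-V/def2-TZVP: it moves by -1.1 kcal/mol. Over 60 steps of the class, computed alike, that change has a median of -1.1 kcal/mol; its middle eight tenths run from -1.4 kcal/mol to -0.7 kcal/mol: this step lies inside that span. For a next step of this class computed alike, add the class's median to its barrier at M06-2X/def2-TZVP and allow 0.4 kcal/mol either way for the barrier at ωB97M-V/def2-TZVP: of the steps counted, eight of ten or more bear that out. If nothing is added, this step's barrier at M06-2X/def2-TZVP is 1.1 kcal/mol off the one at ωB97M-V/def2-TZVP; once the median is added the distance is 0.0 kcal/mol (the sum: 51.0 kcal/mol): within the allowance. This step belongs to the 60 steps counted.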